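At the reactant end of the path, before any bond has started to change, the molecule is an open chain, `CO[C-:9]([CH:2]=[CH2:3])[N+:6]#[C:5]C`, and at the other end it is a ring, `CO[C:9]1=[CH:2][CH2:3][C:5](C)=[N:6]1`. The step drawn here, read from left to right, is a 1,5-electrocyclisation of a C-vinyl nitrile ylide.

Take the reactant atom by atom. C9 is the carbon with the negative formal charge. It has three neighbours as drawn and no hydrogen: the oxygen of a methoxy group, the nitrogen N6, and C2 of the vinyl group. N6 has the positive formal charge. It is joined to C9 by a single bond and to C5 by a triple bond. C5 carries a methyl group and has no other neighbour besides N6. The vinyl group is C2, with one hydrogen, double-bonded to C3, a methylene end with two hydrogens. Read along the chain, the atoms run C3, C2, C9, N6, C5, and the two atoms at the ends of that run are the ones that meet.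

Now the bonds. One new bond forms, C5-C3, and it closes the ring. No bond breaks as drawn. C9-C2 rises to a double bond. C2-C3 drops to a single bond. The triple bond on nitrogen is a double bond in the product. C9-N6 is a single bond as drawn on both sides. Both formal charges are gone in the product, which is a neutral five-membered ring.

That ring runs C9, C2, C3, C5, N6 and back to C9. C3 is now a methylene inside the ring, with both its hydrogens still on it, and it links C2 to C5. No hydrogen moves in the step as drawn. C2 keeps its one hydrogen, C9 its methoxy group and C5 its methyl group. So a methyl group stands on one atom of the new bond, C5, and the other atom, C3, bears only hydrogens. The methoxy group stands on C9, the atom bonded to both C2 and N6, which are the neighbours of C3 and C5 in the ring.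

Along the path from this chain to this ring, where does the saddle point lie?

At B3LYP-D3(BJ)/def2-SVP in the gas phase: electronic energies, counted from the minimum at the reactant end of the path; a bond's progress is the share made of its change in Wiberg bond order between the path's two ends. This step's barrier is 9.1 kcal/mol and its reaction energy -46.3 kcal/mol. The saddle point has C5-C3 at 2.47 Å (bond order 0.30). There the forming bond has come 24% of its way; in its class, 66 steps computed alike, the median is 25% and eight of ten lie between 24% and 25%: this step lies at the lower edge of that span, within a point of its end. Of these steps the half with a reaction energy of -42.9 kcal/mol or under has its saddle points at a median of 24%, the other half at 25%: within a point of each other: in this class the two halves do not part; this step is of the more downhill half. Beside two other classes computed alike, from the most downhill on, each with its median reaction energy and the median of how far the bonds have come at its saddle points: this step's own class, 66 steps: -42.9 kcal/mol, 25%; 376 steps of the kind a [2+2] cycloaddition of a ketene with a carbonyl compound to a beta-lactone: -30.4 kcal/mol, 34%; 81 steps of the kind a four-centre beta-elimination of a 2-substituted ethylsilane: -6.6 kcal/mol, 54%. A next step of this step's class has one point to allow for around the class's median: eight of ten or more of its steps keep within that. B3LYP-D3(BJ)/def2-SVP puts this step's reaction energy too high: on the same geometries ωB97M-V/def2-TZVP gives -53.6 kcal/mol. At ωB97M-V/def2-TZVP the median reaction energy for this step's class would be about -51 kcal/mol in place of -42.9 kcal/mol.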